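Which bonds have to be made and broken to get across `O=[C:3]([N:7]=[N+:9]=[N-:2])[CH2:4]C1OCCO1>>[N:2]#[N:9].O=[C:3]=[N:7][CH2:4]C1OCCO1`?

As drawn, from left to right, this step is a Curtius rearrangement.

Let us take the bonds one at a time, by their labels. C4-N7 forms, and it is the one new bond between atoms that are apart on the left. C4-C3 breaks, and N7-N9 breaks. Two further bonds change their order: C3-N7 rises to a double bond, and N9-N2 rises to a triple bond.

Now look at the molecule on the left, `[N-:2]=[N+:9]=[N:7][C:3](=O)[CH2:4]C1OCCO1`, and read it from one end. Its chain of three nitrogens, N7, N9 and N2, is an azide group, drawn with a positive charge on the middle atom N9 and a negative charge on the terminal atom N2. N7 is the inner nitrogen, with a single bond to the carbonyl carbon C3 and a double bond to N9. C3 carries three partners: the carbonyl oxygen, N7 and the methylene carbon C4. This makes the molecule an acyl azide. C4 has two hydrogens and one further bond, to a carbon of a dioxolane, a five-membered ring of three carbons and two oxygens. The ring carbon that holds C4 stands between the two oxygens and carries one hydrogen. None of the ring's bonds changes.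

Two molecules stand on the right. `[N:2]#[N:9]` is dinitrogen, built from N9 and N2, with both formal charges gone. `O=[C:3]=[N:7][CH2:4]C1OCCO1` is an isocyanate: C3 now bears two double bonds, one to the carbonyl oxygen and one to N7, and N7 bears C4 in place of N9.

Counted from the reactant at its lowest located minimum; in this class one molecule passes through the saddle point; all at B3LYP-D3(BJ)/def2-SVP, geometries and harmonic frequencies too, as an ideal gas at 298.15 K and 1 atm.

A Gibbs free energy of activation adds to the electronic barrier the changes in zero-point energy, thermal enthalpy and, times minus the temperature, entropy.

36.8 kcal/mol in electronic energy, 33.2 kcal/mol in free energy: a correction of -3.6 kcal/mol.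

By itself the entropy term is -1.1 kcal/mol: on one molecule's way to the saddle point, translation and nearly all rotation stay as they were.

Over 220 counted reactions of the class: a median of -3.6 kcal/mol, -4.9 kcal/mol to -3.1 kcal/mol for four in five; here it lies inside that range.

For a further reaction of the class: its electronic barrier less 3.6 kcal/mol, margin 1.3 kcal/mol: enough in at least four of five counted reactions.

36.8 kcal/mol less 3.6 kcal/mol leaves 33.2 kcal/mol; computed: 33.2 kcal/mol; the gap, 0.0 kcal/mol, lies inside the margin. B3LYP-D3(BJ)/def2-SVP puts this step's electronic barrier too high: on the same geometries ωB97M-V/def2-TZVP gives 27.7 kcal/mol.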